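How far does the barrier of this ring closure shift between two calculations on the same geometries, and what allowance belongs on a next step of its kind?

Start with the drawing, `O=[C:7]=[CH:1]N[CH:5]=[O:9]>>O=[C:7]1[O:9][CH:5]2N[CH:1]12`, and with what sits on the reacting atoms: a ketene unit on one side of a nitrogen and a formyl group on the other. The class of this step gathers steps that start from one molecule, drawn from a public data set and recomputed alike, in each of which, as here, a carbon-carbon bond forms, a carbon-oxygen bond forms, a carbon-carbon double bond becomes a single bond and a carbon-oxygen double bond becomes a single bond. For the class it counts which bonds change and which of them share an atom, nothing else in the molecule; no member has more than 9 non-hydrogen atoms.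

The reactant is one open chain. C7 is the central ketene carbon: it carries the terminal oxygen and a double bond to C1. C1 bears one hydrogen and the nitrogen. That nitrogen carries a hydrogen of its own and links to C5, the formyl carbon, which bears one hydrogen and a double bond to O9. C5-C1 forms across the nitrogen, and C7-O9 forms between the two ends of the chain. C1-C7 drops to a single bond, and C5-O9 drops to a single bond. At the saddle point C1, C7, O9 and C5 make up a ring of four atoms. The product is a bicycle whose two new rings share the new carbon-carbon bond: a three-membered ring through the nitrogen and a four-membered lactone ring. C7 is now a carbonyl carbon bearing O9, and C5 now bears O9 and C1.

Barriers from the minimum at the reactant end of the path, in electronic energy, in the gas phase, on geometries optimised at B3LYP-D3(BJ)/def2-SVP. This step's barrier reads 45.7 kcal/mol at M06-2X/def2-TZVP and 45.4 kcal/mol at ωB97M-V/def2-TZVP, a move by -0.3 kcal/mol. Its class, 118 steps computed alike, has a median of -1.8 kcal/mol for that change, with eight of ten from -2.7 kcal/mol to -0.7 kcal/mol: this step lies over the upper end of that span. For a next step computed alike expect the barrier at ωB97M-V/def2-TZVP within 1.1 kcal/mol of its barrier at M06-2X/def2-TZVP plus the class's median: of the steps counted, eight of ten or more bear that out. With nothing added this step's barrier at M06-2X/def2-TZVP lies 0.3 kcal/mol from the one at ωB97M-V/def2-TZVP; the class's median brings it to 43.9 kcal/mol, which is 1.5 kcal/mol off: outside the allowance; for this one step adding the median widens the miss. This step is itself among the 118 steps counted.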